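The groups at the reacting atoms can be read off the drawing of the reaction, `CN1C(=O)[CH:7]=[C:6]1C.[CH4:5]>>CN1C(=O)[CH2:7][C:6]1(C)[CH3:5]`. The steps of one class all share one pattern of changing bonds between the same elements; in this step a carbon-carbon bond forms, a carbon-hydrogen bond forms, a carbon-hydrogen bond breaks and a carbon-carbon double bond becomes a single bond; the members are steps that start from two molecules, taken from a public data set and computed anew. For the class it counts which bonds change and which of them share an atom, nothing else in the molecules; no member has more than 10 non-hydrogen atoms. One molecule, `CN1C(=O)[CH:7]=[C:6]1C`, is a four-membered cyclic amide. Its ring runs from the nitrogen, which carries a methyl group, through the carbonyl carbon to C7, which carries one hydrogen, and on to C6, which carries a methyl group and closes back to the nitrogen; C6 and C7 share the double bond of the ring. The other molecule, `[CH4:5]`, is methane, in which C5 carries H5 and three further hydrogens. Methane adds across the double bond: C5-H5 breaks, C6-C5 forms and C7-H5 forms. C6-C7 drops to a single bond. In the transition state the reacting atoms C6, C7, H5 and C5 form a ring of four atoms. In the product, `CN1C(=O)[CH2:7][C:6]1(C)[CH3:5]`, C6 carries two methyl groups beside its bonds to the ring nitrogen and to C7, and C7 has become a methylene group bearing the former H5 and its original hydrogen. Both barriers are electronic energies in the gas phase, counted from the separated molecules, on geometries from B3LYP-D3(BJ)/def2-SVP. From B3LYP-D3(BJ)/def2-SVP to ωB97M-V/def2-TZVP this step's barrier goes from 63.5 kcal/mol to 69.3 kcal/mol: by +5.8 kcal/mol. Of its class 86 steps are computed alike: for them that move has a median of +3.6 kcal/mol, and eight of ten lie between +1.1 kcal/mol and +5.8 kcal/mol: this step lies at the upper edge of that span. Take the barrier at B3LYP-D3(BJ)/def2-SVP of a next step computed alike and add the median of its class; the barrier at ωB97M-V/def2-TZVP should lie within 2.5 kcal/mol of that: in the class itself that held for eight of ten or more of the steps. This step's own barriers, 63.5 kcal/mol at B3LYP-D3(BJ)/def2-SVP and 69.3 kcal/mol at ωB97M-V/def2-TZVP, differ by 5.8 kcal/mol; the class's median added gives a sum of 67.1 kcal/mol, 2.2 kcal/mol away: within the allowance. This step belongs to the 86 steps counted.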